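Start with what is drawn, and trust nothing else yet: `C[C:5](/[CH:1]=[CH:6]\[CH:9]=[C:7](\C(F)F)[CH:2]=[CH2:8])=[CH2:3]>>C/[C:5]1=[CH:1]/[CH:6]=[CH:9]\[C:7](C(F)F)=[CH:2]/[CH2:8][CH2:3]1`. C3 and C8 are the two methylene ends of the chain. A methyl group sits on C5, the neighbour of C3. The neighbour of C8 is C2, which bears hydrogen, and the difluoromethyl group stands on C7, the next atom along. The two ends therefore have different surroundings.

What must change? C8-C3 forms, and no bond breaks. The product is a ring of eight carbon atoms. As drawn, C5-C3, C6-C1, C7-C9 and C8-C2 drop to a single bond, while C1-C5, C9-C6 and C2-C7 gain double-bond character. That leaves open questions. How close are the ends at the saddle point? How far has each bond moved there? Does either end pass electrons to the other? What does the step cost, and where does it end?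

As drawn, from left to right, this step is an 8 pi electrocyclic ring closure of an octatetraene. The overall barrier would be counted from the lowest conformer of the tetraene; the reactant end of the computed path is a coiled form of the chain that lies above that conformer, so a height counted from that end is smaller and is not the overall barrier of the reaction.

Distance comes before anything else. The optimised saddle point has a C8-C3 distance of 2.35 Å at the transition state, set against a C8-C3 distance of 1.53 Å at the product end of the path. To judge bonding, a definition is needed: the charges are IAO charges and the bond orders are of Wiberg's kind, in the IAO basis, at B3LYP-D3(BJ)/def2-SVP. The new bond stands at a C8-C3 bond order of 0.28 at the transition state, and C8-C3 has covered 24% of the way to its product bond order. What of the drawn double bonds at the two ends of the chain? The same structure carries a C5-C3 bond order of 1.54 and a C8-C2 bond order of 1.58. Next along the chain come a C1-C5 bond order of 1.28 and a C2-C7 bond order of 1.29. Where on the path does this place the structure? The saddle point is early.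

Now the question of electrons, asked of each end in turn. The calculation places -0.25 e on C8 at the reactant end of the path and -0.24 e on C8 at the transition state. At the other end it places -0.27 e on C3 at the reactant end of the path and -0.25 e on C3 at the transition state.

How high is the climb? An energy needs its terms stated: what follows is electronic energy at ωB97M-V/def2-TZVP on geometries from B3LYP-D3(BJ)/def2-SVP in the gas phase, with each barrier counted from the minimum at the reactant end of the path, wherever nothing else is named. The computed path has a 5.7 kcal/mol barrier above the minimum at the reactant end of the path, in electronic energy at ωB97M-V/def2-TZVP//B3LYP-D3(BJ)/def2-SVP in the gas phase. And where does the step end? The ring closes with a reaction energy of -28.3 kcal/mol between the minima at the two ends of the path, in electronic energy at ωB97M-V/def2-TZVP//B3LYP-D3(BJ)/def2-SVP in the gas phase.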